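For the step `N[N:3]([C:9](=O)[OH:8])[CH:4]=[CH2:7]>>O=[C:9]=[O:8].N/[N:3]=[CH:4]\[CH3:7]`, how high is the barrier, how long are the changing bonds at the transition state, and what does that transition state look like?

The forecaster thought of an intramolecular decarboxylation through a cyclic transition state. As drawn, N3 carries an amino group, the vinyl group C4-C7 and the carboxyl carbon C9, and H8 is bonded to O8. C7-H8 forms, O8-H8 and N3-C9 break, C9-O8 and N3-C4 each rise to a double bond, and C4-C7 drops to a single bond. The reacting atoms form a ring of six atoms at the transition state.

The forecaster pictured the electrons flowing around that ring. The carbon-carbon double bond would shift density toward C7 to take up the proton, the nitrogen lone pair would move in toward C4, and, the forecaster mistakenly thought, the pair that held N3 to C9 would be released onto the carboxyl fragment, though in such a flow that pair stays with N3. The forecaster argued that conjugation of the lone pair into the vinyl group would give C7 nucleophilic character. It thought that the amino group on N3 would reinforce the drive to form the new nitrogen-carbon double bond. The forecaster judged carbon dioxide a very stable fragment to leave. It reasoned that the proton transfer would run concerted with the carbon-nitrogen cleavage; it thought that no charge would then have to build up in isolation. All these factors should put the barrier well below that of a plain hydrocarbon retro-ene fragmentation, and the barrier should lie in the range of concerted decarboxylations of enol-type acids.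

For the geometry, the forecaster expected the proton to stand roughly midway between oxygen and carbon. It reasoned that the stronger, shorter oxygen-hydrogen bond would keep the proton somewhat closer to the oxygen. Bond breaking and bond making should stand about equally advanced, and the transition state should be central.

Turning to the energies, what follows is electronic energy at B3LYP-D3(BJ)/def2-SVP in the gas phase wherever nothing else is named, with each barrier counted from the minimum at the reactant end of the path. The step as a whole carries a -15.3 kcal/mol reaction energy in electronic energy between the minima at the two ends of the path at B3LYP-D3(BJ)/def2-SVP in the gas phase. For the climb to the saddle point, the calculation gives a 48.5 kcal/mol barrier in electronic energy above the minimum at the reactant end of the path at M06-2X/def2-TZVP//B3LYP-D3(BJ)/def2-SVP in the gas phase. Beside it stands a 47.3 kcal/mol barrier in electronic energy above the minimum at the reactant end of the path at ωB97M-V/def2-TZVP//B3LYP-D3(BJ)/def2-SVP in the gas phase. Last comes a 45.8 kcal/mol barrier in electronic energy above the minimum at the reactant end of the path at B3LYP-D3(BJ)/def2-SVP in the gas phase. The blind forecast of 28.0 kcal/mol for the barrier in electronic energy above the minimum at the reactant end of the path at B3LYP-D3(BJ)/def2-SVP in the gas phase came out 17.8 kcal/mol too low.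

The geometry of the saddle point comes next. The bond that gives up the proton runs from O8-H8 at 0.97 Å at the reactant end of the path to O8-H8 at 1.29 Å at the transition state. The forecast of 1.25 Å for O8-H8 came out 0.04 Å too short, which counts as a hit. The forming bond ends at C7-H8 at 1.10 Å at the product end of the path, and the saddle point has C7-H8 at 1.45 Å at the transition state. The forecast of 1.45 Å for C7-H8 came out exactly right, which counts as a hit. The bond to the carboxyl carbon runs from N3-C9 at 1.40 Å at the reactant end of the path to N3-C9 at 1.80 Å at the transition state.

Electronic structure is the remaining question. Here bond orders are Wiberg bond orders in the IAO basis and charges are IAO charges. The three bonds that form or break show a C7-H8 bond order of 0.38 at the transition state, an O8-H8 bond order of 0.40 and an N3-C9 bond order of 0.51. The three bonds that only change order show a C9-O8 bond order of 1.46, an N3-C4 bond order of 1.40 and a C4-C7 bond order of 1.38. The migrating proton carries 0.36 e on H8 at the reactant end of the path and 0.29 e on H8 at the transition state. The carbon that receives it carries -0.34 e on C7 at the reactant end of the path and -0.43 e on C7 at the transition state. The nitrogen of the ring carries -0.10 e on N3 at the reactant end of the path and -0.21 e on N3 at the transition state.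

What remains is the course of the path. Along the path the bonds change in one stage. Along the path O8-H8 and C7-H8 change together, and along the path N3-C9 and C7-H8 change together. Likewise, along the path N3-C9 and O8-H8 change together. At the saddle point, C7-H8 has made 41% of its change in bond order at the transition state. For the two breaking bonds, O8-H8 has made 52% of its change in bond order, and N3-C9 has made 53% of its change in bond order. On average the three forming and breaking bonds stand at 49% of their change in bond order. The blind forecast that the transition state would be central holds: the saddle point is central.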